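What could the forecaster see, and what was out of reach? It had the two drawn structures, the bonds that change, and the method to be used; it had no energy, no length and no bond order. The reactant is `C[C:1]1=[CH:7][C:8](=O)[CH:9](C)O1`, a ring of five atoms in which an ether oxygen joins C1 and C9. C1 and C9 each bear a methyl group, and C8 bears the carbonyl oxygen. The product is `C[C:1]1([CH:7]=[C:8]=O)O[CH:9]1C`, in which C1, C9 and the same oxygen make a ring of three atoms. On the way C9-C1 forms and C9-C8 breaks. C1-C7 drops to a single bond, and C8-C7 rises to a double bond.

How did the forecaster get from there to numbers? The forecaster reasoned that the reactant gives up the conjugation of ring oxygen, double bond and carbonyl group. It reasoned that the product pays for a small ring and for a ketene in place of a conjugated ketone. The forecaster thought that the two methyl groups would help the migrating and the receiving carbon somewhat, but that this could not make up the cost. A barrier above that of ordinary sigmatropic shifts was therefore expected. The forecaster pictured C9 as bridged between its old partner and its new one. Since it judged the step to cost energy, it expected the new bond to be fairly short already and the old bond to be stretched but not gone. The saddle point should then stand late on the path.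

What has to be known before anything else? Whether there is one saddle point to speak of at all, and here the path runs in one stage. At that saddle point the reacting atoms C1, C7, C8 and C9 form a ring of four atoms.

Where does C9 stand with respect to its new partner? The optimised structure has C9-C1 measuring 1.86 Å at the transition state, against C9-C1 measuring 1.48 Å at the product end of the path. For this distance, the blind forecast of 1.90 Å for C9-C1 at the transition state came out 0.04 Å too long, which counts as a hit.

And how much of the old bond is left in length? The path begins with C9-C8 measuring 1.54 Å at the reactant end of the path, and the saddle point shows C9-C8 measuring 2.15 Å at the transition state. The forecast of 2.10 Å for C9-C8 came out 0.05 Å too short, which counts as a hit.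

Lengths alone do not tell how far a bond has changed, and for that a scale is needed: bond orders are Wiberg bond orders in the IAO basis and charges are IAO charges, at B3LYP-D3(BJ)/def2-SVP. On that scale the calculation finds a bond order of 0.48 for C9-C1 at the transition state and a bond order of 0.30 for C9-C8. The two bonds that only change their order show a bond order of 1.50 for C8-C7 and a bond order of 1.16 for C1-C7. Counted as shares of the whole change, C9-C1 stands at 50% of its change in bond order, and C9-C8 stands at 68% of its change in bond order. Over both, on average the two forming and breaking bonds stand at 59% of their change in bond order, with a synchronicity of 0.85 at the transition state. On the place of the saddle point along the path, the blind forecast that the transition state would be late does not hold: the saddle point is central.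

How high does all this lie? An energy needs its convention named once: the level is ωB97M-V/def2-TZVP//B3LYP-D3(BJ)/def2-SVP in the gas phase and the energies are given in electronic energy, unless something else is named; a barrier is counted from the minimum at the reactant end of the path. The two ends of the path are separated by a 37.2 kcal/mol reaction energy in electronic energy between the minima at the two ends of the path at ωB97M-V/def2-TZVP//B3LYP-D3(BJ)/def2-SVP in the gas phase. The climb to the saddle point comes out as an 85.6 kcal/mol barrier in electronic energy above the minimum at the reactant end of the path at ωB97M-V/def2-TZVP//B3LYP-D3(BJ)/def2-SVP in the gas phase. Against that number, the blind forecast of 58.0 kcal/mol for the barrier in electronic energy above the minimum at the reactant end of the path at ωB97M-V/def2-TZVP//B3LYP-D3(BJ)/def2-SVP in the gas phase came out 27.6 kcal/mol too low.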